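Start with the drawing: `C[SiH:5](C)[C@@H:2]1[CH:9]=[CH:7][CH:6]=[C:4]1Br>>C[SiH:5](C)[C@:4]1(Br)[CH:2]=[CH:9][CH:7]=[CH:6]1`. On the left, C2 is the saturated carbon of a five-membered ring. It carries a hydrogen and a silicon atom, Si5, which itself bears two methyl groups and a hydrogen. Next to C2 stands C4, which carries the bromine. C4 is bonded to C2 and to C6, and the ring runs on from C6 through C7 and C9 back to C2. On the left, C4 has a double bond to C6, and C7 has a double bond to C9. On the right, Si5 and the bromine both sit on C4. So Si5-C4 forms and Si5-C2 breaks. C2-C9 rises to a double bond and C4-C6 drops to a single bond. C6-C7 rises to a double bond and C7-C9 drops to a single bond. As drawn, from left to right, this step is a [1,5]-sigmatropic shift of a silyl group around a cyclopentadiene ring.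

What would a forecaster say from the structures alone? The forecaster reasoned that a large and polarizable silicon atom could hold a bridging arrangement over two adjacent ring carbons. It concluded that this should ease the shift, and it estimated a barrier from that picture. The forecaster argued that the product should lie above the reactant, because it would lose the conjugation of the vinyl bromide and carry bromine and silicon on a single saturated carbon. The forecaster reasoned that such a product should push the transition state past the midpoint, so it expected a late transition state. The forecaster reasoned that silicon would have to stretch away from C2 before it could lean toward C4, so it expected Si5-C2 to change ahead of Si5-C4. The path should run in a single smooth stage, and it should hold one transition state and no intermediate.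

Now walk the path with me. Barriers are counted from the minimum at the reactant end of the path; unless something else is named they are given in electronic energy, in the gas phase, at B3LYP-D3(BJ)/def2-SVP. Bond orders are Wiberg bond orders in the IAO basis and charges are IAO charges.

How high is the barrier? The calculation gives a barrier in electronic energy above the minimum at the reactant end of the path at B3LYP-D3(BJ)/def2-SVP in the gas phase that comes to 16.7 kcal/mol. Right beside it stands a barrier in electronic energy above the minimum at the reactant end of the path at ωB97M-V/def2-TZVP//B3LYP-D3(BJ)/def2-SVP in the gas phase that comes to 15.1 kcal/mol. The blind forecast of 16.0 kcal/mol for the barrier in electronic energy above the minimum at the reactant end of the path at B3LYP-D3(BJ)/def2-SVP in the gas phase lies 0.7 kcal/mol under the calculated value and counts as a hit.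

Where does the transition state lie? The transition state comes at 49% of the stretch of the path in which the bonds change. On its position, the blind forecast that the transition state would be late does not hold: judged by how far the bond changes have come, the transition state is central. Now look at Si5-C4 and Si5-C2 at the top of the climb, where at 50% of the stretch of the path in which the bonds change the electronic energy at B3LYP-D3(BJ)/def2-SVP in the gas phase is 16.7 kcal/mol above the minimum at the reactant end of the path, with Si5-C4 at 2.22 Å (bond order 0.38), Si5-C2 at 2.21 Å (0.38).

Do Si5-C2 and Si5-C4 change one after the other? The blind forecast that Si5-C2 would change before Si5-C4 along the path does not hold: along the path Si5-C2 and Si5-C4 change together. Si5-C2 is half changed at 49% of the stretch of the path in which the bonds change, and Si5-C4 is half changed at 52% of that stretch.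

And the shape of the whole change? The blind forecast that the path would run in one stage holds: along the path the bonds change in one stage.

Look once more at Si5-C4 and Si5-C2 on the far side of the climb, where at 98% of the stretch of the path in which the bonds change the electronic energy at B3LYP-D3(BJ)/def2-SVP in the gas phase is 4.7 kcal/mol above the minimum at the reactant end of the path, with Si5-C4 at 1.97 Å (bond order 0.72), Si5-C2 at 2.63 Å (0.06). At 98% of that stretch the path is not yet at its end: the energy there lies 3.4 kcal/mol above the minimum at the product end of the path. The step comes out with a reaction energy of 1.3 kcal/mol in electronic energy between the minima at the two ends of the path at B3LYP-D3(BJ)/def2-SVP in the gas phase.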